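Student: How high is the barrier when this amino lactone opens to the amide aldehyde, and how long are the three changing bonds at the saddle point?

Here is the problem as it is set. The reaction is `C[C@H]1[C@H:1]([NH2:6])[O:9][C:2]1=O>>C[C@@H]([CH:1]=[O:9])[C:2](=O)[NH2:6]`. Wanted are the barrier and the lengths of C1-N6, O9-C2 and C2-N6 at the transition state. On the convention: the level is ωB97X-D3/def2-TZVP in the gas phase and the energies are given in enthalpy, unless something else is named; a barrier is counted from the reactant as the data set optimised it. The saddle point and the energies at ωB97X-D3/def2-TZVP come from the data set of Grambow, Pattanaik and Green, which checked that the motion of the imaginary mode fits the bonds that change and reports no path followed down from the saddle point; ours, on the data set's geometries, are the bond orders, the charges and any energy named at B3LYP-D3(BJ)/def2-SVP. The data set lists this step in the opposite direction: the side told here as the reactant is the one that it lists as the product, and the barrier told here is counted from the data set's own energies of the saddle point and of that side.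

Let us read the structures. The reactant `C[C@@H]1[C:2](=O)[O:9][C@H:1]1[NH2:6]` is a ring of four atoms: the carbon that bears the methyl group, C1, O9 and C2. C1 carries the amino nitrogen N6 outside the ring, and C2 carries the carbonyl oxygen. The product `C[C@@H]([CH:1]=[O:9])[C:2]([NH2:6])=O` is an open chain in which the methyl-bearing carbon holds an aldehyde group on one side and a primary amide on the other. Setting the two pictures side by side, C1-N6 breaks, O9-C2 breaks, and C2-N6 forms. The bond C1-O9 rises to a double bond. The nitrogen keeps both hydrogens, and the methyl-bearing carbon keeps its four neighbours. The reacting atoms C1, N6, C2 and O9 form a ring of four atoms at the transition state.

What would one say about the barrier from the structures alone? The forecaster pictured the lone pair of the nitrogen attacking the lactone carbonyl carbon. It reasoned that the nitrogen would have to bridge the two carbons while the ring oxygen bridges them as well, and it expected poor angles at nitrogen and at the carbonyl carbon. The forecaster argued that a neutral amine without a base, and without any medium to steady the charge separation, should make such a shift costly. It thought that opening the small ring would help only in part, since the relief should come only when the ring bonds are largely gone.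

For the climb the calculation gives a 57.2 kcal/mol barrier in enthalpy at ωB97X-D3/def2-TZVP in the gas phase (above the reactant as the data set optimised it). On the height: the blind forecast of 38.0 kcal/mol for the barrier in enthalpy at ωB97X-D3/def2-TZVP in the gas phase (above the reactant as the data set optimised it) lies 19.2 kcal/mol under the calculated value. The calculation also gives a reaction energy of -6.4 kcal/mol in enthalpy at ωB97X-D3/def2-TZVP in the gas phase (between the two sides as the data set optimised them). For the way back the calculation gives a reverse barrier of 63.6 kcal/mol in enthalpy at ωB97X-D3/def2-TZVP in the gas phase (above the product as the data set optimised it).

Now the geometry. The forecaster expected both breaking bonds to be stretched but still interacting. It reasoned that the carbon-nitrogen cleavage would come behind the attack on the carbonyl carbon. The forecaster thought that the ester bond would give way as the carbonyl carbon became tetrahedral.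

For reference, the calculation gives C1-N6 at 1.40 Å in the reactant as the data set optimised it and O9-C2 at 1.36 Å. The saddle point shows C1-N6 at 1.52 Å and O9-C2 at 1.99 Å and C2-N6 at 1.78 Å at the transition state. On the bond from nitrogen to its old carbon: the forecast of 1.95 Å for C1-N6 is 0.43 Å longer than the calculated value. On the ester bond: the forecast of 1.85 Å for O9-C2 is 0.14 Å shorter than the calculated value and counts as a hit.

How far has each bond changed in that one picture? A word on the measures: the charges are IAO charges and the bond orders are of Wiberg's kind, in the IAO basis, at B3LYP-D3(BJ)/def2-SVP on the data set's geometries. On the two breaking bonds: C1-N6 has made 25% of its change in bond order at the transition state, and O9-C2 has made 69% of its change in bond order. For the new bond, C2-N6 has made 43% of its change in bond order. Comparing the breaking pair, the bond order of C1-N6 at the transition state, 0.84, is larger than that of O9-C2, 0.34. The ring oxygen carries -0.40 e on O9 in the reactant as the data set optimised it, and the calculation gives -0.62 e on O9 at the transition state. Overall, the transition state is central. The mode that belongs to this saddle point has a single imaginary frequency of 382i cm-1.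

Answer: a barrier of 57.2 kcal/mol in enthalpy at ωB97X-D3/def2-TZVP in the gas phase (above the reactant as the data set optimised it); C1-N6 at 1.52 Å and O9-C2 at 1.99 Å and C2-N6 at 1.78 Å at the transition state.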